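The starting structure, `CC(C)(C)[C@@H:6]1[O:2][C:9](=O)[C:4]1(C)C`, is a ring of four atoms. A tert-butyl group and a hydrogen sit on C6, two methyl groups sit on C4, and C9 carries a carbonyl oxygen outside the ring. The ring oxygen O2 links C9 to C6, and C4 closes the ring by joining C9 to C6. Two paths lead away from this one structure, and each ends in two separate molecules.

One path is the loss of a ketene: `CC(C)(C)[C@@H:6]1[O:2][C:9](=O)[C:4]1(C)C>>CC(C)(C)[CH:6]=[O:2].C[C:4](C)=[C:9]=O`. Here C4-C6 breaks and O2-C9 breaks, while C4-C9 rises to a double bond and C6-O2 rises to a double bond. O2 stays on C6 in the aldehyde, which keeps the tert-butyl group, and the two methyl groups end up on the ketene.

The other path is the loss of carbon dioxide: `CC(C)(C)[C@@H:6]1[O:2][C:9](=O)[C:4]1(C)C>>CC(C)(C)[CH:6]=[C:4](C)C.O=[C:9]=[O:2]`. The roles of the ring bonds are exchanged: C4-C9 breaks and C6-O2 breaks, while C4-C6 rises to a double bond and O2-C9 rises to a double bond. C4 and C6 stay joined in an alkene that carries all the alkyl groups, and O2 stays on C9 in the carbon dioxide.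

By bond order is meant the Wiberg bond order in the IAO basis, at B3LYP-D3(BJ)/def2-SVP. Several questions are open. How far has each breaking bond come at each transition state? Do the two breaking bonds of a path move evenly, or does one run ahead? How high does each barrier stand above the shared reactant?

Following the loss of a ketene path to its transition state, the calculation shows that C4-C6 has covered 67% of the way to its product bond order at the transition state of the loss of a ketene path, and that O2-C9 has covered 68% of the way to its product bond order. On average the two breaking bonds stand at 68% of their change in bond order.

Energies enter at this point. Unless something else is named, an energy here is an electronic energy at ωB97M-V/def2-TZVP on geometries from B3LYP-D3(BJ)/def2-SVP in the gas phase, and a barrier is counted from the reactant at its lowest located minimum. The calculation gives this path a barrier on the loss of a ketene path of 55.2 kcal/mol in electronic energy above the reactant at its lowest located minimum at B3LYP-D3(BJ)/def2-SVP in the gas phase.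

Turning to the loss of carbon dioxide path, C4-C9 has covered 39% of the way to its product bond order at the transition state of the loss of carbon dioxide path, and C6-O2 has covered 79% of the way to its product bond order. On average the two breaking bonds stand at 59% of their change in bond order. In the calculation this path comes to a barrier on the loss of carbon dioxide path of 36.1 kcal/mol in electronic energy above the reactant at its lowest located minimum at B3LYP-D3(BJ)/def2-SVP in the gas phase.

Where does that leave the fork? The loss of carbon dioxide path is favoured over the loss of a ketene path, of the paths computed: going from the loss of a ketene path to the loss of carbon dioxide path lowers the barrier in electronic energy above the reactant at its lowest located minimum at ωB97M-V/def2-TZVP//B3LYP-D3(BJ)/def2-SVP in the gas phase by 18.9 kcal/mol, from 59.7 kcal/mol to 40.8 kcal/mol.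

What sets the two transition states apart? One question is the overall progress of the bond changes, and here the mean share of their change in bond order that the two breaking bonds have made at the transition state of the loss of carbon dioxide path, 59%, is smaller than that at the transition state of the loss of a ketene path, 68%. Position along the path is the next matter: the transition state of the loss of a ketene path is late, whereas the transition state of the loss of carbon dioxide path is central.

How evenly do the bonds break? At the transition state of the loss of a ketene path, O2-C9 and C4-C6 are about equally far along, and C6-O2 is further along than C4-C9 at the transition state of the loss of carbon dioxide path. The synchronicity puts a number on that evenness: the synchronicity at the transition state of the loss of carbon dioxide path, 0.66, is smaller than that at the transition state of the loss of a ketene path, 1.00.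

The two product sides remain to be compared, and in the calculation the reaction energy in electronic energy between the separate, relaxed molecules of the two sides at ωB97M-V/def2-TZVP//B3LYP-D3(BJ)/def2-SVP in the gas phase on the loss of a ketene path, 33.2 kcal/mol, is higher than that on the loss of carbon dioxide path, -6.1 kcal/mol.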